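Groups on the reacting atoms, straight from the drawing: `CCC[NH+:7](CCC)[BH3-:8].[CH2:4]=[O:1]>>CCC[N:7](CCC)[BH2:8].[CH3:4][OH:1]`. The step drawn here, read from left to right, is a transfer of two hydrogens from an amine borane to a carbonyl group.

Left-hand molecule, `CCC[NH+:7](CCC)[BH3-:8]`: N7 carries two propyl chains, one hydrogen, H7, and the boron B8. That makes four bonds at N7, and the drawing gives it a formal plus charge. B8 carries three hydrogens, H8 among them, and N7 as its fourth neighbour, with a formal minus charge. The molecule as a whole is neutral. The carbons of the propyl chains carry no labels, and nothing on them changes. Note to self: H8 and H7 are the two hydrogens that travel, one from boron and one from nitrogen. The other two hydrogens on B8 carry no label and stay on boron.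

The partner, `[CH2:4]=[O:1]`, is formaldehyde. C4 carries two hydrogens and O1, and O1 carries nothing beyond its double bond to C4. No alkyl or aryl group sits at either end of the carbonyl group.

Now the pairing of atoms. H8 leaves B8 and lands on C4, while H7 leaves N7 and lands on O1. Two bonds form, H8-C4 and H7-O1. Two break, B8-H8 and H7-N7. C4-O1 drops to a single bond. No intermediate is drawn between the two sides.

New on the right: C4 bears three hydrogens and O1 bears the former H7, which gives methanol, `CO`. The other product, `[BH2:8][N:7](CCC)CCC`, carries no formal charges, with N7 bearing the two propyl chains and B8, and B8 bearing two hydrogens.

Counted from the complex of the two partners: electronic energies, gas phase, geometries from B3LYP-D3(BJ)/def2-SVP throughout. The two molecules first bind to a complex that lies 11.3 kcal/mol below them at B3LYP-D3(BJ)/def2-SVP; the saddle point lies above that complex and 3.7 kcal/mol below the separated molecules: hence the barriers here count from the complex. Keep basis-set superposition in mind: with a double-zeta basis, partners that sit close use each other's basis functions, so the complex and the saddle point both come out a few kcal/mol too low relative to the separated molecules. Between B3LYP-D3(BJ)/def2-SVP and B3LYP-D3(BJ)/def2-TZVP this step's barrier moves by +1.9 kcal/mol: from 7.6 kcal/mol to 9.5 kcal/mol. In its class, 155 steps computed alike, the same change comes to +1.4 kcal/mol in the median and to between +0.7 kcal/mol and +1.9 kcal/mol in eight of ten: this step lies at the upper edge of that span. For a next step of this class computed alike: add the class's median to the barrier at B3LYP-D3(BJ)/def2-SVP and allow for 0.7 kcal/mol: in eight of ten or more of these steps the sum lay that near the barrier at B3LYP-D3(BJ)/def2-TZVP. For this step too the sum came within the allowance: 9.0 kcal/mol, 0.5 kcal/mol from its barrier at B3LYP-D3(BJ)/def2-TZVP; with nothing added the two barriers lie 1.9 kcal/mol apart; this step is itself among the 155 steps counted.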